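B: What does it cost to close the ring in `COc1ccc([C:3]#[N+:8][CH-:9][C:5](OC)=[O:1])cc1>>COc1ccc(-[c:3]2[o:1][c:5](OC)[cH:9][n:8]2)cc1`?

A: As drawn, from left to right, this step is a ring closure of a C-acyl nitrile ylide to an oxazole.

B: Take me through the left side of the drawing.

A: C3 carries the benzene ring with its para methoxy group and is triply bonded to N8, which has a formal plus charge. N8 is joined to C9, which bears one hydrogen and a formal minus charge. C9 is joined to C5, the carbon of the ester group, and O1 is the carbonyl oxygen on C5.

B: And the right side?

A: The product has a five-membered ring. C3-O1 forms, and that is the one new bond; no bond breaks as drawn. Written with localised bonds, the ring also shows changes along the old chain: C5-O1 drops to a single bond, C9-C5 rises to a double bond, and C3-N8 goes from triple to double.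

B: So the carbonyl oxygen has to reach the nitrile carbon. How close are they at the transition state?

A: The optimised saddle point has C3-O1 measuring 2.25 Å at the transition state. At the other end of the path stands C3-O1 measuring 1.38 Å at the product end of the path.

B: How far has that bond come in electronic terms?

A: By bond order is meant the Wiberg bond order in the IAO basis, by charge the IAO charge, at B3LYP-D3(BJ)/def2-SVP. The new link has a bond order of 0.22 for C3-O1 at the transition state, and C3-O1 has covered 18% of the way to its product bond order.

B: Does the charge change on the two atoms that meet?

A: C3 carries 0.02 e on C3 at the reactant end of the path and 0.22 e on C3 at the transition state. O1 carries -0.49 e on O1 at the reactant end of the path and -0.51 e on O1 at the transition state.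

B: What has happened along the old chain by then?

A: There the calculation has a bond order of 1.51 for C5-O1, a bond order of 1.23 for C9-C5 and a bond order of 2.11 for C3-N8.

B: Where does that place the saddle point between the two ends?

A: The transition state is early.

B: Then back to my question: how high is the climb?

A: Unless something else is named, barriers are counted from the minimum at the reactant end of the path and given in free energy (low modes after Grimme, 1 atm), in the gas phase, at ωB97M-V/def2-TZVP//B3LYP-D3(BJ)/def2-SVP. The climb comes out as a 7.5 kcal/mol barrier above the minimum at the reactant end of the path, in free energy (low modes after Grimme, 1 atm) at ωB97M-V/def2-TZVP//B3LYP-D3(BJ)/def2-SVP in the gas phase.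

B: And where does the step end?

A: The step ends with a -25.2 kcal/mol reaction energy between the minima at the two ends of the path, in free energy (low modes after Grimme, 1 atm) at ωB97M-V/def2-TZVP//B3LYP-D3(BJ)/def2-SVP in the gas phase.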